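Every bond stays in place on both sides of this step, and we draw start and end alike: `[CH2:6]1[CH2:3][CH2:4][CH2:5][CH:2]([S:7](N(c2ccccc2)Cc2nc3c(OC(C=C3)(C)C)cc2)(=O)=O)[CH2:1]1`. We read the moving part as the ring C2-C1-C6-C3-C4-C5, and we leave the rest of the drawing as it stands. S7 is the sulfonyl sulfur, bonded to a nitrogen that also carries a phenyl ring and a methylene leading to a pyridine ring fused to a pyran ring. What happens here is a cyclohexane ring moving out of its chair. S7 on C2 is equatorial in the starting chair. Behind both energies and geometries stands OrbMol v2 (a neural network potential).

The forecaster read the ring as a plain cyclohexane carrying one substituent, the sulfonyl sulfur S7 on C2, and took the parent ring's change from chair to boat-like form as the baseline. That change, the forecaster reasoned, passed through a strained half-chair region with torsions approaching eclipsing, then relaxed into a flexible form that stayed well above the chair. Leaving a favourable chair released no axial crowding, and the substituent therefore offered no relief to the barrier or the end energy. The bulk of the tertiary sulfonamide pointed away from the ring, and the long carbon-sulfur bond softened contact with the ring hydrogens. The forecaster let the sulfonyl group rotate about C2-S7 and settle into a roughly pseudo-equatorial site, at a minor cost from gauche contacts with the hydrogens on C1 and C5, while the distant aromatic groups and the fused pyran ring stayed spectators and weak dispersion contact perhaps offset part of that cost. The barrier was placed near the parent value, slightly raised, with the boat-like form partway up to it.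

Now we follow the ring along the path. The ring begins as a chair and ends as a boat-like form. Gas-phase electronic energy is meant, measured from the first minimum. The ring climbs to a saddle point 10.6 kcal/mol above the start. The path began from a single starting conformer. The second minimum sits 5.7 kcal/mol above the first. On the profile we also read a barrier of 4.9 kcal/mol for the way back. The step ends short of the other chair, which was not computed. The ring's puckering amplitude reads 0.58 Å in the transition state, against 0.57 Å in the chair and 0.72 Å in the boat-like form. The potential imitates ωB97M-V/def2-TZVPD. We turn now to the two calls made from the drawing. The guess of 10.8 kcal/mol for the barrier came out 0.2 kcal/mol too high. The guess of 5.8 kcal/mol for the end minus the start lay 0.1 kcal/mol too high.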